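`Fc1ccc([N+:9]([BH3-:6])=[CH2:7])cc1`

The bond H6-C7 has to form and the bond B6-H6 has to break in `Fc1ccc([N+:9]([BH3-:6])=[CH2:7])cc1>>Fc1ccc([N:9]([BH2:6])[CH3:7])cc1`. The step drawn here, read from left to right, is a hydride shift from boron to carbon in the Lewis adduct of a borane and an imine. The step starts from the Lewis adduct of the borane and the imine, and the B-N bond stays; the saddle point and the path are computed here for that adduct alone, in the gas phase.

On the left, B6 bears a formal negative charge, N9 bears a formal positive one, and C7-N9 is drawn double. On the right, both of those charges are gone and C7-N9 drops to a single bond. The fluorinated benzene ring on N9 is drawn alike on both sides. Four questions stand open. How high is the saddle point between these two ends? How does that figure move from one kind of energy to the next? What happens when the starting point of the count changes? And where does the step lead?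

Height comes first, and a figure needs its terms: here the level is ωB97M-V/def2-TZVP//B3LYP-D3(BJ)/def2-SVP in the gas phase, energies are told in electronic energy and a barrier is measured from the reactant at its lowest located minimum, save where something else is named. For H6 to pass from B6 to C7, the calculation finds a barrier that comes to 26.9 kcal/mol in electronic energy above the reactant at its lowest located minimum at ωB97M-V/def2-TZVP//B3LYP-D3(BJ)/def2-SVP in the gas phase.

Does zero-point energy change that figure? With this term included, the step faces a barrier that comes to 25.4 kcal/mol in electronic energy with zero-point energy above the reactant at its lowest located minimum at ωB97M-V/def2-TZVP//B3LYP-D3(BJ)/def2-SVP in the gas phase.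

Enthalpy is the next kind of energy to ask about. Going from electronic energy to enthalpy at B3LYP-D3(BJ)/def2-SVP in the gas phase lowers the barrier, counted from the reactant at its lowest located minimum, by 1.6 kcal/mol. Beside that shift stands a barrier that comes to 25.3 kcal/mol in enthalpy above the reactant at its lowest located minimum at ωB97M-V/def2-TZVP//B3LYP-D3(BJ)/def2-SVP in the gas phase.

What does free energy make of it, with every vibration treated as harmonic? Going from electronic energy to free energy (harmonic, 1 atm) at B3LYP-D3(BJ)/def2-SVP in the gas phase lowers the barrier, counted from the reactant at its lowest located minimum, by 1.3 kcal/mol. The saddle point then presents a barrier that comes to 25.6 kcal/mol in free energy (harmonic, 1 atm) above the reactant at its lowest located minimum at ωB97M-V/def2-TZVP//B3LYP-D3(BJ)/def2-SVP in the gas phase.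

The soft vibrations can be handled another way. In the treatment of low modes after Grimme, each vibration's entropy lies between that of a harmonic oscillator and that of a free rotor, the softer the vibration, the closer to the rotor, while zero-point energy and enthalpy stay harmonic. Under that treatment the step faces a barrier that comes to 25.5 kcal/mol in free energy (low modes after Grimme, 1 atm) above the reactant at its lowest located minimum at ωB97M-V/def2-TZVP//B3LYP-D3(BJ)/def2-SVP in the gas phase.

Then the standard state changes. The harmonic treatment now yields a barrier that comes to 25.6 kcal/mol in free energy (harmonic, 1 M) above the reactant at its lowest located minimum at ωB97M-V/def2-TZVP//B3LYP-D3(BJ)/def2-SVP in the gas phase. The treatment of low modes now yields a barrier that comes to 25.5 kcal/mol in free energy (low modes after Grimme, 1 M) above the reactant at its lowest located minimum at ωB97M-V/def2-TZVP//B3LYP-D3(BJ)/def2-SVP in the gas phase.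

From where is all this counted? So far the zero has been the reactant at its lowest located minimum. The minimum at the reactant end of the path is a starting point of its own. Counted from there, the calculation has a barrier that comes to 26.9 kcal/mol in electronic energy above the minimum at the reactant end of the path at ωB97M-V/def2-TZVP//B3LYP-D3(BJ)/def2-SVP in the gas phase.

Where does the step lead? The step has a reaction energy of -32.0 kcal/mol in electronic energy between the minima at the two ends of the path at ωB97M-V/def2-TZVP//B3LYP-D3(BJ)/def2-SVP in the gas phase. It also has a reaction energy of -31.7 kcal/mol in electronic energy between the minima at the two ends of the path at B3LYP-D3(BJ)/def2-SVP in the gas phase.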